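Seeing the two structures, the forecaster thought at once of a carbon-hydrogen bond adding across a carbonyl group through a small ring. The starting materials are `C[C@@H:1](N)O` and `C[CH:5]=[O:2]`, and the product is `C[C@H:5]([OH:2])[C@:1](C)(N)O`. Partner A is `C[C@@H:1](N)O`, which bears C1 and H1, and partner B is `C[CH:5]=[O:2]`, which bears O2 and C5. As drawn, C1 carries a methyl group, an amino group, a hydroxyl group and H1. C5 is the aldehyde carbon and O2 its oxygen. In this step C1-C5 forms, H1-O2 forms and C1-H1 breaks, and the reacting atoms close a ring of four atoms.

The forecaster reasoned that such a small ring would be the costly feature of the step. It thought the hydrogen would have to sit between its old and its new partner with poor orbital alignment. The forecaster argued that the amino and hydroxyl groups should steady the carbon that gives up its hydrogen, and that the aldehyde carbon should be a willing receiver. The forecaster concluded that these effects would bring the barrier down from what a plain alkane carbon-hydrogen bond would need, but that it would stay within the range of four-centre processes. On geometry, the forecaster expected the new carbon-carbon contact to be still stretched at the top of the climb. It expected the hydrogen to be roughly midway in its transfer to oxygen. The forecaster judged that the transition state should therefore be central.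

Now to the optimised saddle point, taking the geometry to begin with. The carbon-carbon contact comes out as C1-C5 at 2.09 Å at the transition state, against C1-C5 at 1.55 Å at the product end of the path. On that distance, the blind forecast of 2.10 Å for C1-C5 at the transition state was 0.01 Å too long, which counts as a hit. The migrating hydrogen is found with H1-O2 at 1.30 Å and C1-H1 at 1.44 Å. The forecast of 1.30 Å for H1-O2 was exactly right, which counts as a hit. The saddle point has a single imaginary frequency of 1979i cm-1, and within that motion C1-H1 makes up 55% of the stretching of the three forming and breaking bonds in the imaginary mode, while H1-O2 makes up 45% of the stretching of the three forming and breaking bonds in the imaginary mode.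

How far have the bonds come? A word on definitions: bond orders are Wiberg bond orders in the IAO basis and charges are IAO charges, at B3LYP-D3(BJ)/def2-SVP. By that count C1-H1 stands at 78% of its change in bond order at the transition state, and C1-C5 stands at 40% of its change in bond order. For the bond to oxygen, H1-O2 stands at 31% of its change in bond order. On average the three forming and breaking bonds stand at 49% of their change in bond order. As for where the saddle point lies along the way, the blind forecast that the transition state would be central holds: the transition state is central.

What does it cost to get there? The convention for the energies is this: unless something else is named, an energy here is an electronic energy at ωB97M-V/def2-TZVP on geometries from B3LYP-D3(BJ)/def2-SVP in the gas phase, and a barrier is counted from the separated molecules. Splitting the climb into its parts, the 46.3 kcal/mol of electronic energy to distort partner A, the 23.3 kcal/mol of electronic energy to distort partner B and the electronic interaction energy of 3.3 kcal/mol between them add up to the barrier of 72.9 kcal/mol in electronic energy above the separated molecules at B3LYP-D3(BJ)/def2-SVP in the gas phase. With the bigger basis set the calculation arrives at a barrier of 76.8 kcal/mol in electronic energy above the separated molecules at ωB97M-V/def2-TZVP//B3LYP-D3(BJ)/def2-SVP in the gas phase. Regarding the height, the blind forecast of 36.0 kcal/mol for the barrier in electronic energy above the separated molecules at ωB97M-V/def2-TZVP//B3LYP-D3(BJ)/def2-SVP in the gas phase was 40.8 kcal/mol too low.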